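`CCCC[C@@H](C)c1nnc(-c2c(C)[n:5](-[c:3]3ccc(Cl)c[cH:8]3)[c:9](-[c:4]3[cH:1]cc(Cl)c[c:2]3[Cl:7])[n:10]2)s1`

The molecule is built around a five-membered imidazole ring, in which the carbon C9 lies between the nitrogens N5 and N10. C9 carries a dichlorophenyl ring through the single bond C9-C4, and N5 carries a para-chlorophenyl ring through N5-C3. The remaining ring carbons bear a methyl group and a thiadiazole ring, which itself holds a secondary hexyl chain.

`CCCC[C@@H](C)c1nnc(-c2c(C)[n:5](-[c:3]3ccc(Cl)c[cH:8]3)[c:9](-[c:4]3[cH:1]cc(Cl)c[c:2]3[Cl:7])[n:10]2)s1`

The moving part is the dichlorophenyl ring, which turns about C9-C4 against the imidazole ring. No bond forms or breaks: this is a rotation about the bond between two aromatic rings, by way of the flat form. Next to the axis, C2 bears a chlorine, C1 bears a hydrogen, N5 bears an aryl ring and N10 is bare.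

The forecast began by choosing between the possible flat forms and settled on the one in which H1 points at the substituted N5 and Cl7 sits beside the unsubstituted N10, reasoning that the opposite form would drive chlorine into the aryl group on N5 at far greater cost. It then counted the penalties of this path: H1 presses against C3 and the neighbouring C8 of the nitrogen aryl ring, although that ring can stay roughly perpendicular to the imidazole and present only its ipso carbon. Cl7 meets the lone pair of N10, judged a mainly electrostatic repulsion with modest steric contact, eased by the wide exterior angles of the five-membered ring. Flattening was credited with regaining conjugation between the rings, though the minimum was taken to keep part of it already. The forecaster pictured the minimum as clearly twisted, since the ortho chlorine and the neighbouring aryl group both push the ring out of plane, with face-to-face contact between the aryl rings perhaps holding the twist slightly below that estimate. Adding the hydrogen clash and the chlorine repulsion and subtracting the conjugation gain then gave the forecaster its barrier.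

The calculation followed one path from a first minimum over a saddle point to a second minimum. Read each energy as a gas-phase electronic energy and each barrier as the height above the first minimum. OrbMol v2 is a neural network potential trained on ωB97M-V/def2-TZVPD energies and forces; only one starting conformer was followed. The other way through the plane, with N5 facing C2, was not computed. The computed route contains a climb of 6.7 kcal/mol to the saddle point. The two minima lie 0.1 kcal/mol apart, too little to call one the lower.

How far does the ring turn along the path? The twist about C9-C4 is about 75° at the start, 0° at the saddle point and about 70° at the end. The torsion angle N5-C9-C4-C2 is 180° at the saddle point. At the saddle point N5 faces C1 and N10 faces C2. N5-C3 turns as well on the way.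

Which contacts mark the top of the path? At the saddle point C3···H1 is down to 2.24 Å. N10···Cl7 at 2.87 Å is the closest contact on its side at the saddle point.

What happens at the axis itself? The angle N5-C9-C4 moves from 122° through 126° at the saddle point to 122°. C9-C4 stays at 1.48 Å throughout.

On the barrier the forecaster said 7.0 kcal/mol, which is 0.3 kcal/mol too high. For the twist at the start the guess was 58°, about 17° too narrow.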